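Two substituents sit on neighbouring carbons of one benzene ring in `C[Si](C)(C)Cc1cccc[c:9]1[N+:7]#[C-:5]>>C[Si](C)(C)Cc1cccc[c:9]1[C:5]#[N:7]`: an isocyano group and a trimethylsilylmethyl group. The step drawn here, read from left to right, is a rearrangement of an isocyanide to a nitrile.

The isocyano group is bound through N7 to the ring carbon C9, and its terminal atom is C5. As drawn, N7 carries a formal positive charge and C5 a formal negative charge, and a triple bond joins these two atoms. C9 has three bonded partners: N7 and its two neighbours in the ring. One of those neighbours bears the second substituent, a methylene unit that links the ring to a silicon atom. That silicon atom carries three methyl groups. The benzene ring has six carbons, and the four that bear neither substituent each carry one hydrogen.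

Between the two structures, one bond forms and one breaks. C9-C5 forms, and it joins the ring carbon to the atom that was terminal in the reactant. C9-N7 breaks. No atom is gained or lost, and the methylene unit, the silicon atom with its methyl groups and the remaining ring positions keep the same connections on both sides of the arrow. What is new in the product `C[Si](C)(C)Cc1cccc[c:9]1[C:5]#[N:7]` is a cyano group on the ring: C9 now bears C5, C5 is triply bonded to N7, N7 is the terminal atom, and neither C5 nor N7 carries a formal charge.

Electronic energies in the gas phase, barriers from the reactant at its lowest located minimum; both levels on geometries from B3LYP-D3(BJ)/def2-SVP. 42.0 kcal/mol at B3LYP/def2-SVP, 42.4 kcal/mol at B3LYP-D3(BJ)/def2-SVP: this step's barrier moves by +0.4 kcal/mol between the two. The 192 steps of its class computed alike show +0.2 kcal/mol in the median for that change, eight of ten between -0.1 kcal/mol and +0.4 kcal/mol: this step lies at the upper edge of that span. A small median move, +0.2 kcal/mol: on a next step of this class computed alike allow for 0.3 kcal/mol around the barrier at B3LYP/def2-SVP with the median added: so near the sum came to the barrier at B3LYP-D3(BJ)/def2-SVP in eight of ten or more of these steps. Held against this step: the sum, 42.2 kcal/mol, lies 0.2 kcal/mol from the barrier at B3LYP-D3(BJ)/def2-SVP, 42.4 kcal/mol: inside the allowance.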